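In the reaction `CO/[CH:2]=[CH:4]/[CH:7]=[CH:9]/C.FC(F)C[CH:5]=[O:3]>>CO[C@H:2]1[CH:4]=[CH:7][C@@H:9](C)[C@H:5](CC(F)F)[O:3]1`, a methoxy group sits on C2 and a methyl group on C9, the two ends of the four-carbon chain C2, C4, C7, C9. The carbonyl carbon C5 of the aldehyde bears a hydrogen and a methylene group, and that methylene carries a difluoromethyl end. Bonds C9-C5 and C2-O3 form and close a six-membered ring that holds O3. C7-C4 rises to a double bond, while C9-C7, C4-C2 and C5-O3 drop to a single bond. The transition state is exo, and its reacting atoms form a ring of six atoms. The step drawn here, read from left to right, is a hetero-Diels-Alder reaction of a diene with a heterodienophile.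

From the structures, the forecaster reasoned that a carbonyl partner would react with more difficulty than an all-carbon partner, because its oxygen end would have to build considerable charge. It expected the methoxy group and the fluorinated chain to help by narrowing the frontier-orbital gap. For the reaction energy, the forecaster reasoned that two pi bonds would be traded for two sigma bonds. It expected a smaller gain than in carbocyclic cases, because a strong carbonyl pi bond would be given up and the diene would lose its conjugation with the methoxy oxygen. It thought the ring closure would be downhill.

The setting, unless another is named: electronic energy, ωB97M-V/def2-TZVP//B3LYP-D3(BJ)/def2-SVP, the gas phase, with a barrier measured from the separated molecules. The climb to the saddle point comes out as a barrier of 18.6 kcal/mol at ωB97M-V/def2-TZVP//B3LYP-D3(BJ)/def2-SVP in the gas phase, in electronic energy, above the separated molecules. The blind forecast of 21.0 kcal/mol for the barrier in electronic energy above the separated molecules at ωB97M-V/def2-TZVP//B3LYP-D3(BJ)/def2-SVP in the gas phase proved 2.4 kcal/mol too high.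

The same geometries can be carried to other levels. On the geometries optimised at B3LYP-D3(BJ)/def2-SVP, the saddle point's and those of the minima on both sides, the barrier in electronic energy above the separated molecules in the gas phase comes to 12.2 kcal/mol at B3LYP-D3(BJ)/def2-SVP, 17.2 kcal/mol at M06-2X/6-311+G(d,p), 10.8 kcal/mol at PBE0-D3(BJ)/def2-SVP, 15.3 kcal/mol at ωB97X-D/def2-SVP and 18.6 kcal/mol at ωB97M-V/def2-TZVP. Three comparisons start from the level of those geometries. In the first, going from B3LYP-D3(BJ)/def2-SVP to M06-2X/6-311+G(d,p)//B3LYP-D3(BJ)/def2-SVP, in electronic energy in the gas phase, raises the barrier, counted from the separated molecules, by 5.0 kcal/mol. By the same count, going from B3LYP-D3(BJ)/def2-SVP to ωB97X-D/def2-SVP//B3LYP-D3(BJ)/def2-SVP, in electronic energy in the gas phase, raises the barrier, counted from the separated molecules, by 3.1 kcal/mol. On the third comparison, going from B3LYP-D3(BJ)/def2-SVP to PBE0-D3(BJ)/def2-SVP//B3LYP-D3(BJ)/def2-SVP, in electronic energy in the gas phase, lowers the barrier, counted from the separated molecules, by 1.4 kcal/mol.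

Where does the step lead? The path closes with a -20.4 kcal/mol reaction energy at B3LYP-D3(BJ)/def2-SVP in the gas phase, in electronic energy, between the minima at the two ends of the path. The calculation also has a -25.3 kcal/mol reaction energy at ωB97M-V/def2-TZVP//B3LYP-D3(BJ)/def2-SVP in the gas phase, in electronic energy, between the minima at the two ends of the path. Next comes a -33.0 kcal/mol reaction energy at ωB97M-V/def2-TZVP//B3LYP-D3(BJ)/def2-SVP in the gas phase, in electronic energy, between the separate, relaxed molecules of the two sides. The blind forecast of -18.0 kcal/mol for the reaction energy in electronic energy between the separate, relaxed molecules of the two sides at ωB97M-V/def2-TZVP//B3LYP-D3(BJ)/def2-SVP in the gas phase proved 15.0 kcal/mol too high.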